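Which groups stand on and next to the reacting atoms in `COC(OC)[C:9]([CH:2]=[CH2:4])=[N+:1]=[N-:7]>>COC(OC)[C:9]1=[CH:2][CH2:4][N:7]=[N:1]1`? The step drawn here, read from left to right, is a 1,5-electrocyclisation of a vinyldiazo compound to a 3H-pyrazole.

In the reactant `[CH2:4]=[CH:2][C:9](=[N+:1]=[N-:7])C(OC)OC`, C9 is the diazo carbon. It has three neighbours: N1 of the diazo group, C2 of the vinyl group, and a carbon outside the reacting atoms that bears two methoxy groups and one hydrogen. The methoxy groups therefore stand next to C9, and neither lies on C2 or C4. C2 bears one hydrogen, and C4 is the methylene end of the vinyl group, with two hydrogens. N1 carries a formal positive charge. N7, the terminal nitrogen, carries a formal negative charge and has N1 as its one neighbour.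

Which atoms are joined? The reactant has no ring, and its reacting atoms form an open chain of five: C4, C2, C9, N1, N7. C4 and N7 are the two ends of that chain. The new bond C4-N7 links them. It is the one bond that forms, and no bond breaks as drawn.

What happens along the chain between those ends? C4-C2 drops to a single bond. C2-C9 rises to a double bond. C9-N1 drops to a single bond. N1-N7 is drawn double on both sides of the arrow.

What is new in the product `COC(OC)[C:9]1=[CH:2][CH2:4][N:7]=[N:1]1`? It has a five-membered ring of three carbons and two nitrogens, and it carries no formal charges. C4 now bears N7 and two hydrogens. The carbon with the two methoxy groups remains on C9, as the one group outside the ring.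

Barriers from the reactant at its lowest located minimum, in electronic energy, in the gas phase, on geometries optimised at B3LYP-D3(BJ)/def2-SVP. -3.1 kcal/mol: by so much this step's barrier moves from M06-2X/def2-TZVP, 27.9 kcal/mol, to ωB97M-V/def2-TZVP, 24.8 kcal/mol. For that change the class's median is -3.4 kcal/mol over 54 steps computed alike; eight of ten lie between -3.8 kcal/mol and -3.0 kcal/mol; this step lies inside that span. Add the class's median to a barrier at M06-2X/def2-TZVP: in eight of ten or more of these steps the sum lay within 0.4 kcal/mol of the barrier at ωB97M-V/def2-TZVP; on a next step of the class allow for as much. This step's own sum, 24.5 kcal/mol, misses its barrier at ωB97M-V/def2-TZVP by 0.3 kcal/mol: within the allowance; taken as it is, the barrier at M06-2X/def2-TZVP misses that at ωB97M-V/def2-TZVP by 3.1 kcal/mol; this step is itself among the 54 steps counted.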